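Question: in the step `C/[CH:7]=N/O.O=[C:4]=[NH:5]>>C/[C:7](=N/O)[NH:5][CH:4]=O`, which bonds change, how high is the barrier, and where does this step stand among its like?

What changes in this step is this: a carbon-hydrogen bond forms, a carbon-nitrogen bond forms, a carbon-hydrogen bond breaks and a carbon-nitrogen double bond becomes a single bond; the class of this step holds steps that start from two molecules, taken from a public data set and computed anew, that share one pattern of such changes with it. Of a structure only the changing bonds, and which of them have an atom in common, decide on membership; 9 non-hydrogen atoms is the largest member's size.

A methyl group, the hydrogen H7 and the oxime nitrogen, which carries a hydroxyl group, sit on C7 of acetaldehyde oxime, with a double bond from C7 to that nitrogen. The other molecule is isocyanic acid, a chain of three heavy atoms in which C4 stands between the oxygen and N5, double-bonded to each, and N5 bears one hydrogen. C7-H7 breaks and C4-H7 forms, with H7 passing from the oxime carbon to the middle carbon of isocyanic acid. N5-C7 forms, joining the nitrogen of isocyanic acid to the oxime carbon. N5-C4 drops to a single bond. At the saddle point C7, H7, C4 and N5 form a ring of four atoms. New in the product is a formyl group on N5: C4 now bears the former H7 and the oxygen, and C7 bears N5 in the position that H7 held.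

Barriers from the separated molecules, in electronic energy, in the gas phase, on geometries optimised at B3LYP-D3(BJ)/def2-SVP. 71.3 kcal/mol at B3LYP/def2-SVP, 67.1 kcal/mol at B3LYP-D3(BJ)/def2-SVP: this step's barrier moves by -4.2 kcal/mol between the two. The class's own record, 32 steps computed alike: a median move of -4.7 kcal/mol, eight of ten from -5.8 kcal/mol to -3.5 kcal/mol: this step lies inside that span. For a next step computed alike expect the barrier at B3LYP-D3(BJ)/def2-SVP within 1.2 kcal/mol of its barrier at B3LYP/def2-SVP plus the class's median: eight of ten or more of the counted steps lay inside. Taken as it is, this step's barrier at B3LYP/def2-SVP misses the one at B3LYP-D3(BJ)/def2-SVP by 4.2 kcal/mol; once the median is added the distance is 0.5 kcal/mol (the sum: 66.6 kcal/mol): within the allowance. This step is one of the 32 steps counted.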